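In `CO[C:2]([O:3][CH2:4][C:9](c1ccncc1)=[CH2:6])=[S:7]>>CO[C:2](=[O:3])[S:7][CH2:6][C:9](c1ccncc1)=[CH2:4]`, the bonds to be made and broken are S7-C6, which has to form, and O3-C4, which has to break.

The step drawn here, read from left to right, is a [3,3] rearrangement of an O-allylic thiono compound to the S-allylic thiolo compound, drawn as one step.

The reactant, `[CH2:6]=[C:9]([CH2:4][O:3][C:2](=[S:7])OC)c1ccncc1`, is built around C2, which bears a methoxy group, a double bond to S7 and a single bond to O3. O3 is joined to the methylene carbon C4, and C4 to C9. C9 carries a pyridine ring, bonded through the ring carbon opposite the ring nitrogen, and a double bond to the methylene end C6. The product, `[CH2:4]=[C:9]([CH2:6][S:7][C:2](=[O:3])OC)c1ccncc1`, has C2 as a carbonyl carbon, with a methoxy group, a double bond to O3 and a single bond to S7. S7 is joined to the methylene carbon C6, and C6 to C9, which bears the pyridine ring and a double bond to the methylene end C4. C2-O3 rises to a double bond, S7-C2 drops to a single bond, C4-C9 rises to a double bond and C9-C6 drops to a single bond.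

Electronic energies in the gas phase are used throughout; one set of geometries, optimised at B3LYP-D3(BJ)/def2-SVP, serves both levels; reaction energies are differences between the reactant and the product, each at its lowest located minimum. For this step the calculation gives a reaction energy of -17.9 kcal/mol at B3LYP-D3(BJ)/def2-SVP and of -20.9 kcal/mol at B3LYP-D3(BJ)/def2-TZVP: a shift of -3.0 kcal/mol. In this class, with 367 steps counted, the median shift is -2.3 kcal/mol, with eight of ten between -2.7 kcal/mol and -1.8 kcal/mol; this step is among those counted and lies under that span. For a further step in this class, the class's rule gives that step's reaction energy at B3LYP-D3(BJ)/def2-TZVP as the one at B3LYP-D3(BJ)/def2-SVP less 2.3 kcal/mol, give or take 0.5 kcal/mol, that span's farthest reach from its median; the margin tells how well the one level can stand in for the other in this class, not how accurate either is. On this step: -17.9 kcal/mol less 2.3 kcal/mol gives -20.2 kcal/mol, where B3LYP-D3(BJ)/def2-TZVP gives -20.9 kcal/mol, a gap of 0.7 kcal/mol, outside the margin; taken over unchanged, the value at B3LYP-D3(BJ)/def2-SVP would lie 3.0 kcal/mol from the one at B3LYP-D3(BJ)/def2-TZVP.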